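`CCC(=O)[C:2]1=[CH:3][CH2:7][C:1](=[O:9])[C@@H:4]1C>>CCC(=O)/[C:2]([CH:3]=[CH2:7])=[CH:4]\C.[C-:1]#[O+:9]`

`C[C:2]1=[CH:3][CH2:7][C:1](=[O:9])[C@H:4]1C>>C/[C:2]([CH:3]=[CH2:7])=[CH:4]\C.[C-:1]#[O+:9]`

The two reactions shown share their class: either one, taken from left to right as drawn, is a cheletropic loss of carbon monoxide from a cyclic ketone to a diene.

Both the propanoyl member and the methyl member have one molecule on the left-hand side, a five-membered cyclic ketone with one carbon-carbon double bond in the ring, and two molecules on the right-hand side, an open-chain diene and carbon monoxide. The bond changes are the same in both and run between the same labelled atoms. C7-C1 and C4-C1 break, and C1 and O9 stand on the right-hand side as carbon monoxide. C1-O9 is a double bond on the left-hand side and a triple bond on the right-hand side. C7-C3 rises to a double bond, C2-C4 rises to a double bond, and C3-C2 drops to a single bond. The diene chain runs C7, C3, C2, C4. The one group that is changed stands on C2: a propanoyl group in the propanoyl member, a methyl group in the methyl member. C2 is itself an atom whose bonds change. On the left-hand side the group sits on a ring carbon of the double bond, and that carbon is bonded to C4, which holds the bond to C1. On the right-hand side the group sits on an inner carbon of the diene, between C3 and C4.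

Reactants and products keep their gas-phase structures, and the solvent model is applied to these in a single-point calculation; right-hand side less left-hand side, taken between the separate, relaxed molecules of the two sides: that is either member's reaction energy; what is compared throughout is the electronic reaction energy at B3LYP-D3(BJ)/def2-SVP; lower means more negative or less positive, and a lower member is named only where the two differ by more than 1.0 kcal/mol. In the gas phase the propanoyl member shows a reaction energy of 33.8 kcal/mol, the methyl member one of 29.4 kcal/mol: the methyl member is lower in reaction energy by 4.4 kcal/mol. For the reaction energy in a conductor-like polarizable continuum model of toluene the calculation returns 35.3 kcal/mol for the propanoyl member and 30.4 kcal/mol for the methyl member, so that the methyl member lies 4.9 kcal/mol lower. The difference, the methyl member's reaction energy less the propanoyl member's, is itself a reaction energy: that of a formal exchange, the methyl member's reaction run forwards and the propanoyl member's run backwards. The shifts from the gas phase to the conductor-like model of toluene are +1.5 kcal/mol (the propanoyl member) and +1.0 kcal/mol (the methyl member); that takes the difference from -4.4 kcal/mol to -4.9 kcal/mol: a change of 0.5 kcal/mol. In this class, where 320 pairs of 264 reactions are counted, by size, reaction energies shift by 1.3 kcal/mol in the median and differences change by 0.2 kcal/mol; eight in ten differences change by no more than 0.4 kcal/mol; ranking is possible in the gas phase for 192 pairs: in the conductor-like model of toluene the ranking comes out the same in 178, opposite in none, too close to call in 14; this pair is one of the pairs counted for the class. If a pair is a new one of this class, the difference in the conductor-like model of toluene can be put equal to the one in the gas phase, a rule that is off by 0.4 kcal/mol or less eight times out of ten; the lower member stays the lower in 178 of 192 pairs that can be ranked; single reaction energies are shifted at least twice as much, 1.3 kcal/mol against 0.2 kcal/mol in the median; what is measured is the change of medium, not the error of the continuum model. This pair: a change of 0.5 kcal/mol in the difference, outside the 0.4 kcal/mol that covers eight pairs in ten; and the methyl member keeps the lower reaction energy from the gas phase to the conductor-like model of toluene.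

How often such an estimate holds was counted on some computed cases of the class; for further cases it may hold less often.

On the same geometries the more reliable ωB97M-V/def2-TZVP gives gas-phase reaction energies of +28.9 kcal/mol for the propanoyl member and +25.2 kcal/mol for the methyl member.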